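How high is the climb in the step on our board, and what do the two changing bonds look like at the top of it? Let us write the step out in full: `[n:2]1cc(N2CCCNCC2)cc(Sc2ccccc2)c1.[CH2:9]([Br:5])c1ccc(cc1)F>>N1CCCN(CC1)c1cc(Sc2ccccc2)c[n+:2]([CH2:9]c2ccc(F)cc2)c1.[Br-:5]`.

The change drawn is an SN2 attack on an alkyl halide by the ring nitrogen of a pyridine-type heteroarene.

Now we read the labels. N2 is the ring nitrogen of the substrate, and the two ring carbons bonded to it bear only hydrogen. Elsewhere that ring carries a sulfur with a phenyl group on it, and a seven-membered ring holding two nitrogens, attached through one of them. C9 is a methylene carbon in the fluorobenzyl bromide, bonded to Br5 and to a ring with fluorine in the para position. N2-C9 forms and C9-Br5 breaks. In the product N2 carries a formal positive charge, and bromide stands alone as the anion.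

That leaves us three questions for the board. How long are these two bonds at the transition state? How far has each one changed there? And which of our two molecules gives up electrons?

We begin with the one length of the pair that exists in the reactants: C9-Br5 measuring 1.97 Å in the path's first minimum. The computed structure on the board beside it has N2-C9 measuring 1.96 Å and C9-Br5 at 2.58 Å at the transition state. On the other side of the board we write N2-C9 measuring 1.50 Å at the product end of the path.

Before we read any bond orders, we note that GFN2-xTB yielded charges and Wiberg bond orders. The two changing bonds show a bond order of 0.36 for N2-C9 at the saddle point, beside a bond order of 0.44 for C9-Br5.

On the electrons, the substrate has given up charge at the saddle point, and the fluorobenzyl bromide has taken up charge at the saddle point.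

We can now return to our opening question about the climb. We fix our terms: counting starts at the separated molecules, in gas-phase electronic energy, where nothing else is named. Both geometries and energies rest on OrbMol v2, which is a neural network potential. The calculation gives this step an 18.0 kcal/mol barrier. A single starting conformer lies behind the barrier. The potential was trained to match ωB97M-V/def2-TZVPD.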